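How does this lactone come apart into propene and carbon dioxide, bond by bond?

The ring in which the bonds change is the one in the reactant of this step: `C[C@@H:4]1[C:3](=O)[O:5][CH2:8]1>>C[CH:4]=[CH2:8].O=[C:3]=[O:5]`. This step is classed by the bonds that change in it: a carbon-carbon bond breaks, a carbon-oxygen bond breaks, a carbon-carbon single bond becomes a double bond and a carbon-oxygen single bond becomes a double bond; the other members are steps that start from one molecule, taken from two public data sets and computed anew, that share this pattern. The class takes in which changing bonds share an atom and leaves out all else in a structure; in size the members go up to 9 non-hydrogen atoms.

The reactant is a beta-lactone, a cyclic ester whose ring has four atoms: C3, O5, C8 and C4. C3 is the carbonyl carbon; it bears the exocyclic oxygen and is bonded to O5 and to C4. O5 is the ring oxygen, the link between C3 and C8. C8 is a methylene carbon with two hydrogens. C4 carries one hydrogen and the methyl group, and it is the one stereocentre in the drawing. Two ring bonds break, C4-C3 and C8-O5, and these two share no atom. Of the other two ring bonds, C4-C8 rises to a double bond and O5-C3 rises to a double bond. The ring is gone and two molecules stand in its place. In propene, C4 bears the methyl group and one hydrogen beside its double bond to C8, and the stereocentre is gone; in carbon dioxide, C3 bears two double bonds to oxygen, one of them to O5.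

The two barriers are taken from the minimum at the reactant end of the path; one level serves throughout, B3LYP-D3(BJ)/def2-SVP, for geometries and harmonic frequencies too; free energies are for an ideal gas at 1 atm, 298.15 K; in this class one molecule passes through the saddle point. To the electronic barrier are added the changes in zero-point energy and thermal enthalpy and the entropy term, which is minus the temperature times the change in entropy. A correction of -3.3 kcal/mol leads from this step's barrier of 40.7 kcal/mol in electronic energy to 37.4 kcal/mol in free energy. A lone molecule gives up neither its translation nor much of its rotation on the way up, so the entropy term stays small: -0.8 kcal/mol. 90 of this class's steps give a median correction of -3.5 kcal/mol; their middle four fifths span -4.6 kcal/mol to -2.7 kcal/mol; the step told here lies inside that range. Taking 3.5 kcal/mol off the electronic barrier of each of these steps gave the one in free energy to within 1.1 kcal/mol in at least four cases in five: the margin to keep. What the median correction gives here, 37.2 kcal/mol, misses the computed 37.4 kcal/mol by 0.2 kcal/mol: inside the margin.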